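In `c1cc(C/[C:6](=[O+:2]/[O-:5])[CH2:1]c2ccncc2)ccn1>>c1cc(C/[C:6]([O:2][OH:5])=[CH:1]/c2ccncc2)ccn1`, H1-O5 forms. H1-C1 breaks in the same step. The step drawn here, read from left to right, is a 1,4-shift of a hydrogen from the syn alkyl group of a carbonyl oxide to its end oxygen. The reactant, `[O-:5][O+:2]=[C:6](Cc1ccncc1)[CH2:1]c1ccncc1`, is a carbonyl oxide whose central carbon, C6, carries two methylene groups, and each of these bears a pyridine ring joined through the ring carbon opposite the ring nitrogen. C6 is doubly bonded to O2, and O2 is singly bonded to the end oxygen, O5. As drawn, O2 has a formal positive charge and O5 a formal negative charge. One of the two methylene carbons is the reacting atom C1: it is bonded to C6, to its pyridine ring, to H1 and to one further hydrogen. As H1 passes from C1 to O5, C1-C6 rises to a double bond and C6-O2 drops to a single bond. The product, `[OH:5][O:2]/[C:6](=[CH:1]\c1ccncc1)Cc1ccncc1`, is a neutral vinyl hydroperoxide: C6 now bears the hydroperoxy group through O2, O5 bears the former H1, and C1 keeps one hydrogen beside its pyridine ring. On the new double bond, the hydroperoxy group and the pyridine ring on C1 are drawn cis. Counted from the reactant at its lowest located minimum: electronic energies, gas phase, geometries from B3LYP-D3(BJ)/def2-SVP throughout. +5.3 kcal/mol: by so much this step's barrier moves from B3LYP/def2-SVP, 13.4 kcal/mol, to B3LYP-D3(BJ)/def2-SVP, 18.7 kcal/mol. Of its class 52 steps are computed alike: for them that move has a median of +0.2 kcal/mol, and eight of ten lie between -0.6 kcal/mol and +1.9 kcal/mol: this step lies over the upper end of that span. The class's median move is small, +0.2 kcal/mol, so it is the allowance that counts; for a next step of this class computed alike, add the class's median to its barrier at B3LYP/def2-SVP and allow 1.7 kcal/mol either way for the barrier at B3LYP-D3(BJ)/def2-SVP: the sum lay that near in eight of ten or more of the steps counted. Left as it stands, this step's 13.4 kcal/mol at B3LYP/def2-SVP lies 5.3 kcal/mol from its barrier at B3LYP-D3(BJ)/def2-SVP; the class's median added gives a sum of 13.6 kcal/mol, 5.1 kcal/mol away: outside the allowance. This step is one of the 52 steps counted.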